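`CN1C([C@@H:6](CCC1=O)c1ccncc1)=O`
`c1ccc2C([N:1](C(c2c1)=O)[O:2])=O`

Note to self, structures first: C6 of the substrate `CN1C([C@@H:6](CCC1=O)c1ccncc1)=O` carries H6 and a pyridyl ring, and one of its ring neighbours is a carbonyl carbon. That six-membered ring also holds a nitrogen with a methyl group, set between two carbonyl groups. O2 of the phthalimide oxyl `c1ccc2C([N:1](C(c2c1)=O)[O:2])=O` sits on N1, and N1 lies between two carbonyl groups in a five-membered ring fused to a benzene ring. The products are `O=C1CC[C:6](c2ccncc2)C(=O)N1C` and `c1cccc2C([N:1](C(=O)c12)[OH:2])=O`. Comparing the two sides, C6-H6 breaks and H6-O2 forms.

This is a hydrogen atom transfer to the phthalimide N-oxyl radical.

The forecaster had the structures, the bonds that change, the method and what was asked, but no number. The forecaster reasoned that a tertiary centre beside a carbonyl and a pyridyl ring should give up H6 unusually easily. The forecaster expected the resulting radical to spread into both groups, and that should weaken C6-H6. The forecaster expected H6-O2 to be moderately strong, so the step should be exothermic. The forecaster argued that the electrophilic oxyl would find little polar help at a C6 flanked by two electron-poor groups. It reasoned that alignment of the ring and carbonyl with the breaking bond would be only partly reached at the saddle point. It expected some further cost from attractive contacts between the partners being partly lost. The forecaster judged that these costs would work against the driving force.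

For the geometry, the forecaster reasoned that exothermicity should make the saddle point somewhat early. It thought a carbon-hydrogen bond would naturally be longer than an oxygen-hydrogen bond, and it judged that these effects would roughly cancel. The forecaster pictured H6 almost equally far from C6 and O2.

Now the numbers. For scale, the reactant has a C6-H6 length of 1.10 Å at the reactant end of the path, and the product has H6-O2 measuring 0.98 Å at the product end of the path. In the calculation the saddle point shows lengths of 1.20 Å for H6-O2 and 1.34 Å for C6-H6 at the saddle.

The guess of 1.25 Å for H6-O2 lay 0.05 Å too long. For the breaking bond, the forecast of 1.28 Å for C6-H6 was 0.06 Å too short.

On the oxyl partner, the computed structures have N1-O2 at 1.25 Å in the path's first minimum, N1-O2 measuring 1.32 Å at the transition state and N1-O2 measuring 1.37 Å at the product end.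

How high is the step?

The neural network potential OrbMol v2 produced both geometries and energies. The potential approximates ωB97M-V with def2-TZVPD. The electronic energies were corrected by a small network trained on similar steps at the potential's target DFT level. Energies are gas-phase electronic energy, measured from the complex of the two partners.

The climb comes out as a barrier of 24.3 kcal/mol. The blind guess of 11.0 kcal/mol for the barrier came out 13.3 kcal/mol too low. Just one starting conformer and arrangement of the partners was followed.

The product side comes with a reaction energy of 3.3 kcal/mol from start to end of the path, with the products still together as one complex. At this level, measured from complex to complex, the guess of an exothermic step did not hold. Electronic energies hold no zero-point energy, while a hydrogen moves in this step.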